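Let us put the step on the board: `C[Si](C)(C)/[C:3]([CH:6]=[CH2:5])=[CH:9]/[C:7](C)=[C:8]=O>>C[Si](C)(C)[C:3]1=[CH:6][CH2:5][C:8](=O)[C:7](C)=[CH:9]1`. Reading the left side, C3 carries the trimethylsilyl group and a vinyl arm made of C6 and C5, with C5 as its methylene end. C3 is double-bonded to C9, C9 is joined to C7, and C7 carries a methyl group right next to the ketene carbon C8. One bond forms: C8-C5. The drawn product holds a ring of six atoms. Around the new ring, C8-C7 drops to a single bond, C9-C3 drops to a single bond and C6-C5 drops to a single bond. C7-C9 rises to a double bond, and C3-C6 rises to a double bond. As drawn, from left to right, this step is a six-electron ring closure of a dienylketene to a cyclohexa-2,4-dienone.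

We now have one saddle point and several open questions. How high does it stand above the reactant? Does that number move when we change the kind of energy? And how far does it move with the method or the surrounding medium?

We need a convention before we write anything down: unless something else is named, an energy here is an electronic energy at ωB97M-V/def2-TZVP on geometries from B3LYP-D3(BJ)/def2-SVP in the gas phase, and a barrier is counted from the reactant at its lowest located minimum. For this step the calculation finds a barrier in electronic energy above the reactant at its lowest located minimum at ωB97M-V/def2-TZVP//B3LYP-D3(BJ)/def2-SVP in the gas phase that comes to 9.8 kcal/mol.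

Now we walk through the kinds of energy, starting from that bare electronic number. Zero-point energy is the vibrational energy that a molecule keeps even in its lowest vibrational state. Including it, we arrive at a barrier in electronic energy with zero-point energy above the reactant at its lowest located minimum at ωB97M-V/def2-TZVP//B3LYP-D3(BJ)/def2-SVP in the gas phase that comes to 9.5 kcal/mol. Next on the board goes a barrier in enthalpy above the reactant at its lowest located minimum at ωB97M-V/def2-TZVP//B3LYP-D3(BJ)/def2-SVP in the gas phase that comes to 8.8 kcal/mol. Free energy comes after that, and we write a barrier in free energy (harmonic, 1 atm) above the reactant at its lowest located minimum at ωB97M-V/def2-TZVP//B3LYP-D3(BJ)/def2-SVP in the gas phase that comes to 10.6 kcal/mol. For the low modes we note a barrier in free energy (low modes after Grimme, 1 atm) above the reactant at its lowest located minimum at ωB97M-V/def2-TZVP//B3LYP-D3(BJ)/def2-SVP in the gas phase that comes to 10.4 kcal/mol. Switching the standard state, we have a barrier in free energy (harmonic, 1 M) above the reactant at its lowest located minimum at ωB97M-V/def2-TZVP//B3LYP-D3(BJ)/def2-SVP in the gas phase that comes to 10.6 kcal/mol and a barrier in free energy (low modes after Grimme, 1 M) above the reactant at its lowest located minimum at ωB97M-V/def2-TZVP//B3LYP-D3(BJ)/def2-SVP in the gas phase that comes to 10.4 kcal/mol. At the level of the geometries, going from electronic energy to free energy (low modes after Grimme, 1 atm) at B3LYP-D3(BJ)/def2-SVP in the gas phase moves the barrier, counted from the reactant at its lowest located minimum, by 0.6 kcal/mol, which counts as about the same.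

Next we keep the geometries and change the method. Keeping the structures of the saddle point and of the minima on both sides as B3LYP-D3(BJ)/def2-SVP gave them, the barrier in electronic energy above the reactant at its lowest located minimum in the gas phase is 6.3 kcal/mol at B3LYP-D3(BJ)/def2-SVP, 8.7 kcal/mol at M06-2X/6-31G(d), 5.9 kcal/mol at PBE0-D3(BJ)/def2-TZVP, 9.1 kcal/mol at ωB97X-D/def2-SVP and 9.8 kcal/mol at ωB97M-V/def2-TZVP. Taking these one at a time, going from B3LYP-D3(BJ)/def2-SVP to M06-2X/6-31G(d)//B3LYP-D3(BJ)/def2-SVP, in electronic energy in the gas phase, raises the barrier, counted from the reactant at its lowest located minimum, by 2.4 kcal/mol. Next, going from B3LYP-D3(BJ)/def2-SVP to ωB97X-D/def2-SVP//B3LYP-D3(BJ)/def2-SVP, in electronic energy in the gas phase, raises the barrier, counted from the reactant at its lowest located minimum, by 2.8 kcal/mol. Then, going from B3LYP-D3(BJ)/def2-SVP to PBE0-D3(BJ)/def2-TZVP//B3LYP-D3(BJ)/def2-SVP, in electronic energy in the gas phase, moves the barrier, counted from the reactant at its lowest located minimum, by 0.4 kcal/mol, which counts as about the same.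

What happens when a continuum surrounds the molecule? For acetonitrile, going from the gas phase to a conductor-like polarizable continuum model of acetonitrile at B3LYP-D3(BJ)/def2-SVP, in electronic energy, moves the barrier, counted from the reactant at its lowest located minimum, by 0.4 kcal/mol, which counts as about the same, and going from the gas phase to the SMD (solvation model based on density) continuum model of acetonitrile at B3LYP-D3(BJ)/def2-SVP, in electronic energy, moves the barrier, counted from the reactant at its lowest located minimum, by 0.5 kcal/mol, which counts as about the same. For toluene, going from the gas phase to a conductor-like polarizable continuum model of toluene at B3LYP-D3(BJ)/def2-SVP, in electronic energy, moves the barrier, counted from the reactant at its lowest located minimum, by 0.2 kcal/mol, which counts as about the same, and going from the gas phase to the SMD (solvation model based on density) continuum model of toluene at B3LYP-D3(BJ)/def2-SVP, in electronic energy, moves the barrier, counted from the reactant at its lowest located minimum, by 0.4 kcal/mol, which counts as about the same.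

Where does the step lead? The step shows a reaction energy in electronic energy between the minima at the two ends of the path at B3LYP-D3(BJ)/def2-SVP in the gas phase that comes to -33.5 kcal/mol. The calculation also has a reaction energy in electronic energy between the minima at the two ends of the path at ωB97M-V/def2-TZVP//B3LYP-D3(BJ)/def2-SVP in the gas phase that comes to -33.3 kcal/mol.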